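A: Start with the drawing: `C[C@:7]1(c2ccc(C#N)cc2)[CH:4]=[CH:3][CH2:5][S:9]1(=O)=O` holds a five-membered ring with one sulfur atom bearing two oxygens. C7 and C5 both sit on S9. C7 carries a methyl group and a para-cyanophenyl group, and C5 is a methylene end. C4 and C3 share the double bond between them.

B: What must happen to it?

A: C7-S9 breaks and C5-S9 breaks, and sulfur dioxide leaves. C7-C4 rises to a double bond, C3-C5 rises to a double bond, and C4-C3 drops to a single bond.

B: Both paths change the same bonds, so where is the fork?

A: In the geometry of the double bond that ends up between C7 and C4. The Z-alkene path is `C[C@:7]1(c2ccc(C#N)cc2)[CH:4]=[CH:3][CH2:5][S:9]1(=O)=O>>C/[C:7](c1ccc(C#N)cc1)=[CH:4]/[CH:3]=[CH2:5].O=[S:9]=O`, and the E-alkene path is `C[C@:7]1(c2ccc(C#N)cc2)[CH:4]=[CH:3][CH2:5][S:9]1(=O)=O>>C/[C:7](c1ccc(C#N)cc1)=[CH:4]\[CH:3]=[CH2:5].O=[S:9]=O`.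

B: What would one expect from the structures alone?

A: The forecaster reasoned that C7 would rotate as the sulfur departs, and that whichever group swung outward would end up trans to C3. On the E-alkene path the aryl group would swing outward and the methyl group inward. On the Z-alkene path the aryl ring would have to tuck inward toward a hydrogen on C5. The forecaster reasoned that a compact methyl group would tolerate the inward place better than an aryl ring. The forecaster reasoned that an outward aryl ring could stay coplanar with the developing double bond and help C7 as C7-S9 lengthens, while an inward ring would have to twist and would lose that help. The forecaster expected that the E-alkene path would have the lower barrier.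

The level is ωB97M-V/def2-TZVP//B3LYP-D3(BJ)/def2-SVP in the gas phase and the energies are given in electronic energy, unless something else is named; a barrier is counted from the reactant at its lowest located minimum. The blind forecast that the E-alkene path would have the lower barrier does not hold: the barrier in electronic energy above the reactant at its lowest located minimum at ωB97M-V/def2-TZVP//B3LYP-D3(BJ)/def2-SVP in the gas phase on the E-alkene path, 32.6 kcal/mol, and that on the Z-alkene path, 32.3 kcal/mol, are about the same.

B: Follow each path to its saddle point, then. What are the two breaking bonds doing there?

A: On the Z-alkene path the optimised structure has lengths of 2.47 Å for C7-S9 and 2.25 Å for C5-S9 at the Z-alkene transition state. The E-alkene structure shows lengths of 2.45 Å for C7-S9 and 2.29 Å for C5-S9 at the E-alkene transition state.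

B: Set side by side, which distance differs between them?

A: C5-S9 at the Z-alkene transition state, 2.25 Å, is shorter than that bond at the E-alkene transition state, 2.29 Å.

B: And the rest of the two saddle points?

A: The charges are IAO charges and the bond orders are of Wiberg's kind, in the IAO basis, at B3LYP-D3(BJ)/def2-SVP. The two paths are about the same in the C7-S9 distance, the charge on C7, the charge on C5 and the charge on S9, all at the transition state. The transition state is central in both paths.

B: What about the far side of the reaction?

A: On the product side, the reaction energy in electronic energy between the separate, relaxed molecules of the two sides at ωB97M-V/def2-TZVP//B3LYP-D3(BJ)/def2-SVP in the gas phase on the E-alkene path, 13.7 kcal/mol, and that on the Z-alkene path, 13.7 kcal/mol, are about the same.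

B: What can be said of the fork, then?

A: The barrier in electronic energy above the reactant at its lowest located minimum at ωB97M-V/def2-TZVP//B3LYP-D3(BJ)/def2-SVP in the gas phase of the Z-alkene path and that of the E-alkene path lie 0.3 kcal/mol apart, which counts as about the same. The Z-alkene path and the E-alkene path lie too close to name a winner.

B: And at the level of the geometries?

A: The barrier in electronic energy above the reactant at its lowest located minimum at B3LYP-D3(BJ)/def2-SVP in the gas phase on the E-alkene path, 18.0 kcal/mol, and that on the Z-alkene path, 18.3 kcal/mol, are about the same.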